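The bonds to make and break in `CO[C:7]1=[N:2][C@@H:6](c2ccccc2Cl)[CH2:5]1>>CO[C:7](/[N:2]=[CH:6]/c1ccccc1Cl)=[CH2:5]`: C5-C6 breaks, C5-C7 rises to a double bond, N2-C6 rises to a double bond, and C7-N2 drops to a single bond. That is the whole list. Nothing on it forms, and one bond breaks.

Reactant as drawn, atom by atom. There is a four-membered ring of C7, N2, C6 and C5, with one double bond in it, between C7 and N2. C7 carries the methoxy group outside the ring. C6 carries one hydrogen and a phenyl ring with chlorine at the ortho position, and it is the stereocentre of the reactant. C5 is the ring's methylene, bonded to both C6 and C7.

Product as drawn: an open chain running C5, C7, N2, C6, with a double bond at each end and a single bond in the middle. C5 is now a methylene end with its two hydrogens. C7 still holds the methoxy group, and C6 still holds its hydrogen and the aryl group. C6 has three neighbours here, so the stereocentre is gone. The drawn double bond between N2 and C6 has C7 and the aryl group trans.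

Bookkeeping, worth keeping in mind: all four bonds of the ring are on the list, so every ring bond changes. Neither the methoxy group nor the aryl group has a bond on it. Walk around the ring, cut it at C5-C6, and the chain is what remains, with its double bonds moved.

So the question is plain: how high is the saddle point between these two structures?

No structure was relaxed in a solvent: each number there rests on single points at the gas-phase geometries and is set against the gas phase; energies are electronic, at B3LYP-D3(BJ)/def2-SVP, the barrier counted from the minimum at the reactant end of the path; 0.5 kcal/mol or less counts as about the same. The calculation gives a barrier of 30.4 kcal/mol in the gas phase for this ring opening. In the conductor-like model acetonitrile raises the barrier by 0.5 kcal/mol and toluene raises it by 0.3 kcal/mol: both count as about the same as in the gas phase. C7 bears the methoxy oxygen in both drawn structures. In SMD acetonitrile raises the barrier by 1.4 kcal/mol and toluene raises it by 1.0 kcal/mol. N2 has the same two carbon neighbours, C6 and C7, on both sides of the arrow. For acetonitrile SMD leaves the barrier 0.9 kcal/mol above the conductor-like model's, the larger of the two gaps between the models. The charges are IAO charges. The labelled atoms are N2, C5, C6 and C7, which as drawn are the atoms of the reactant's ring: C5-C6 breaks, C5-C7 rises to a double bond, N2-C6 rises to a double bond, and C7-N2 drops to a single bond. Signs aside, the labelled atoms bear about as much charge at the transition state as at the reactant end of the path. Take 100 steps computed alike whose labelled atoms bear about as much charge, signs aside, at the transition state: acetonitrile in the conductor-like model lowers the barrier in 48 of them, leaves it about the same in 35 and raises it in 17; this step is among the 35 with about the same barrier; in SMD acetonitrile raises this step's barrier.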